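`c1ccc([C:3]#[N+:2][CH2-:5])cc1.Fc1cc(F)cc([C:4]#[CH:6])c1`

Two bonds have to be made here, C3-C4 and C5-C6, and the drawing marks none for breaking. But take nothing on trust: begin with what is actually drawn. The reaction is `c1ccc([C:3]#[N+:2][CH2-:5])cc1.Fc1cc(F)cc([C:4]#[CH:6])c1>>Fc1cc(F)cc([C:4]2=[CH:6][CH2:5][N:2]=[C:3]2c2ccccc2)c1`.

As drawn, from left to right, this step is a 1,3-dipolar cycloaddition of a nitrile ylide to an alkyne.

Read the atoms one at a time. In `[CH2-:5][N+:2]#[C:3]c1ccccc1` the carbon C3 carries the phenyl ring and is joined to N2, which bears a formal positive charge. N2 is joined in turn to the methylene end C5, which bears a formal negative charge. In `[CH:6]#[C:4]c1cc(F)cc(F)c1` the carbon C4 carries the ring with the two fluorine atoms, and C6 is the terminal carbon with its hydrogen. The two new bonds differ as drawn. C3-C4 joins two carbons that each carry a ring, whereas C5-C6 joins the methylene end to the terminal carbon of the alkyne. C4-C6 is drawn as a triple bond in `C#Cc1cc(F)cc(F)c1` and as a double bond in the product, and N2-C3 likewise goes from triple to double. That product, `Fc1cc(F)cc(C2=CCN=C2c2ccccc2)c1`, holds a five-membered ring.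

None of this drawing says how the atoms get there, so the terms of the calculation come first. Barriers are counted from the complex of the two partners; unless something else is named they are given in electronic energy, in the gas phase, at B3LYP-D3(BJ)/def2-SVP. Bond orders are Wiberg bond orders in the IAO basis.

Where on the way does the transition state lie? The transition state comes at 23% of the stretch of the path in which the bonds change. And measured by bond order, how far have C3-C4 and C5-C6 come there? The two forming bonds have made 18% of their change in bond order at the transition state, on average: by that measure (under 40% early, over 60% late) it is early; where it lies on the way, in per cent of the stretch, is another measure. Which of the two has come further at that saddle point? At the transition state, C3-C4 is less advanced than C5-C6.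

Now the atoms themselves: how far does C3 stand from C4, and C5 from C6, at the neighbouring point of the path? At 24% of the stretch of the path in which the bonds change the electronic energy at B3LYP-D3(BJ)/def2-SVP in the gas phase is 11.2 kcal/mol above the complex of the two partners, with C3-C4 at 2.66 Å (bond order 0.11), C5-C6 at 2.32 Å (0.28).

How high is the barrier? The calculation gives an 11.2 kcal/mol barrier in electronic energy above the complex of the two partners at B3LYP-D3(BJ)/def2-SVP in the gas phase. Beside it stands a 14.7 kcal/mol barrier in electronic energy above the complex of the two partners at ωB97M-V/def2-TZVP//B3LYP-D3(BJ)/def2-SVP in the gas phase.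

Do C3-C4 and C5-C6 change together or one after the other? Along the path C3-C4 lags behind C5-C6. A sceptic wants that in figures: where does C5-C6 reach the middle of its change? C5-C6 is half changed at 38% of the stretch of the path in which the bonds change. And C3-C4? C3-C4 is half changed at 68% of that stretch.

What lengths do C3-C4 and C5-C6 reach further on? At 98% of the stretch of the path in which the bonds change the electronic energy at B3LYP-D3(BJ)/def2-SVP in the gas phase is 59.8 kcal/mol below the complex of the two partners, with C3-C4 at 1.65 Å (bond order 0.94), C5-C6 at 1.52 Å (1.01).

The point at 98% of that stretch is not the path's end: its energy stands 22.0 kcal/mol above the minimum at the product end of the path. Last comes a reaction energy in electronic energy between the minima at the two ends of the path at B3LYP-D3(BJ)/def2-SVP in the gas phase that comes to -81.8 kcal/mol.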